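Put yourself where the forecaster stood. It had the drawn structures, the bonds that change, the level and the medium, and it had no number of the calculation at all. The step it looked at is `F/[CH:6]=[CH:1]/[C:3](Cl)=[CH:5]\[CH3:2]>>F[CH2:6]/[CH:1]=[C:3](/Cl)[CH:5]=[CH2:2]`. As drawn, from left to right, this step is a [1,5]-sigmatropic hydrogen shift.

What can you read off the drawing? H2 sits on C2, the methyl carbon. C6 carries the fluorine, and C3 carries the chlorine. Follow the chain and you pass C2, C5, C3, C1 and C6, so C2 and C6 are the two ends of a run of five carbon atoms, with C3 in the middle. H2-C2 breaks and H2-C6 forms. The double bonds move as well: C5-C3 drops to a single bond, C3-C1 rises to a double bond, C2-C5 rises to a double bond, and C1-C6 drops to a single bond.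

What did the forecaster make of all this? It reasoned that the height of the barrier would be set mainly by two costs: partly breaking a strong carbon-hydrogen bond, and forcing the chain into a cyclic arrangement. It thought the chlorine and the fluorine would change this only modestly. The forecaster inferred a barrier height from these costs. And the shape of the transition state? The forecaster reasoned that two conjugated dienes would be of similar stability. That should give a central transition state, with H2 roughly midway between C2 and C6. It expected the forming bond to be slightly longer than the breaking one.

Now leave the forecast and go to the calculation. How high is the climb? The setting, unless another is named: electronic energy, ωB97X-D/def2-SVP//B3LYP-D3(BJ)/def2-SVP, the gas phase, with a barrier measured from the reactant at its lowest located minimum. The climb comes out as a 39.0 kcal/mol barrier at ωB97X-D/def2-SVP//B3LYP-D3(BJ)/def2-SVP in the gas phase, in electronic energy, above the reactant at its lowest located minimum. The blind forecast of 36.0 kcal/mol for the barrier in electronic energy above the reactant at its lowest located minimum at ωB97X-D/def2-SVP//B3LYP-D3(BJ)/def2-SVP in the gas phase proved 3.0 kcal/mol too low.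

Next, the geometry, and take the bond that breaks. You begin with H2-C2 at 1.10 Å at the reactant end of the path. The optimised structure has H2-C2 at 1.43 Å at the transition state, and the forecast of 1.42 Å for H2-C2 proved 0.01 Å too short, which counts as a hit. Now take the bond that forms. Here the optimised saddle point has H2-C6 at 1.43 Å, and the forecast of 1.45 Å for H2-C6 proved 0.02 Å too long, which counts as a hit. The path ends with H2-C6 at 1.10 Å at the product end of the path. Put the two distances next to each other and you get this comparison: H2-C6 at the transition state, 1.43 Å, and H2-C2, 1.43 Å, are about the same.

Lengths give you the positions of the atoms, so what about the bonding? Bond orders are Wiberg bond orders in the IAO basis and charges are IAO charges, at B3LYP-D3(BJ)/def2-SVP. Along the carbon chain the calculation shows C2-C5 with a bond order of 1.39 at the transition state and C3-C1 with a bond order of 1.44. Beside them stand C5-C3 with a bond order of 1.42 and C1-C6 with a bond order of 1.33. And what does the migrating hydrogen carry? You can read off H2 with a charge of 0.14 e at the reactant end of the path and H2 with a charge of 0.13 e at the transition state.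

How far have the two bonds to H2 come? H2-C6 has covered 49% of the way to its product bond order, and H2-C2 has covered 52% of the way to its product bond order. On average the two forming and breaking bonds stand at 50% of their change in bond order. H2-C2 and H2-C6 are about equally far along at the transition state.

What about the motion across the saddle point? The structure there has a single imaginary frequency of 1578i cm-1. Of the stretching of the two forming and breaking bonds in the imaginary mode, H2-C6 makes up 49%, and of the stretching of the two forming and breaking bonds in the imaginary mode, H2-C2 makes up 51%. Along the path the bonds change in one stage.

Where, then, does the transition state sit on the path? The blind forecast that the transition state would be central holds: the transition state is central.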